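Both paths start from the same two molecules and end in the same kind of ring system. One partner is `O=C1CC[N+:4](=[CH2:6])[N-:5]1`, a five-membered ring built from a carbonyl group, two methylene groups and two adjacent nitrogens. N4 carries the formal positive charge and a double bond to the methylene carbon C6, which stands outside the ring. N5, bonded to N4 and to the carbonyl carbon, carries the formal negative charge. The other partner is `FC(F)C[C:8]#[CH:3]`, a terminal alkyne: C3 bears a hydrogen, and C8 bears the difluoroethyl group. The reacting ends of the ring compound are C6 and N5, the reacting ends of the alkyne are C3 and C8, and these four atoms can be paired in two ways.

That pairing is the fork. The substituted carbon at nitrogen path is drawn as `O=C1CC[N+:4](=[CH2:6])[N-:5]1.FC(F)C[C:8]#[CH:3]>>O=C1CC[N:4]2[CH2:6][CH:3]=[C:8](CC(F)F)[N:5]12`. Here C6-C3 and N5-C8 form, and the carbon with the difluoroethyl group ends up bonded to N5. The substituted carbon at carbon path is drawn as `O=C1CC[N+:4](=[CH2:6])[N-:5]1.FC(F)C[C:8]#[CH:3]>>O=C1CC[N:4]2[CH2:6][C:8](CC(F)F)=[CH:3][N:5]12`. Here C6-C8 and N5-C3 form, and the carbon with the difluoroethyl group ends up bonded to C6. On both paths C6-N4 drops to a single bond, the formal charges on N4 and N5 disappear, and the triple bond of the alkyne becomes a double bond in the new ring. Each product has two five-membered rings that share one bond, and the two products differ in where the difluoroethyl group stands on the double bond.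

By bond order is meant the Wiberg bond order in the IAO basis, by charge the IAO charge, at B3LYP-D3(BJ)/def2-SVP. Three questions are open. How high is the barrier on each path, counted from the common zero? How evenly have the two forming bonds of each path come at the transition state? How is charge spread over the reacting atoms there?

The transition states come next, and the transition state is early in both paths. The substituted carbon at nitrogen path pairs C6 with C3 and N5 with C8. Of the two alkyne carbons, the calculation shows C3 with a charge of -0.25 e at the transition state of the substituted carbon at nitrogen path and C8 with a charge of 0.01 e. The substituted carbon at carbon path pairs C6 with C8 and N5 with C3. For the same two alkyne carbons, the optimised structure has C3 with a charge of -0.17 e at the transition state of the substituted carbon at carbon path and C8 with a charge of -0.10 e.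

Now the energies of these two structures. For all that comes, here the level is ωB97M-V/def2-TZVP//B3LYP-D3(BJ)/def2-SVP in the gas phase, energies are told in electronic energy and a barrier is measured from the separated molecules, save where something else is named. From the substituted carbon at carbon path to the substituted carbon at nitrogen path the barrier in electronic energy above the separated molecules at ωB97M-V/def2-TZVP//B3LYP-D3(BJ)/def2-SVP in the gas phase goes down by 2.5 kcal/mol, from 9.4 kcal/mol to 6.9 kcal/mol. On these barriers, the substituted carbon at nitrogen path is favoured over the substituted carbon at carbon path, of the paths computed. Next come the two products: the reaction energy in electronic energy between the separate, relaxed molecules of the two sides at ωB97M-V/def2-TZVP//B3LYP-D3(BJ)/def2-SVP in the gas phase on the substituted carbon at carbon path, -59.4 kcal/mol, is higher than that on the substituted carbon at nitrogen path, -61.4 kcal/mol.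

What sets the two transition states apart? On how evenly the forming bonds have come, the synchronicity at the transition state of the substituted carbon at nitrogen path, 0.72, is smaller than that at the transition state of the substituted carbon at carbon path, 0.88. At the nitrogen that carried the formal negative charge, the charge on N5 at the transition state of the substituted carbon at carbon path, -0.28 e, is more positive than that at the transition state of the substituted carbon at nitrogen path, -0.31 e. Two quantities remain: the two paths are about the same in the mean share of their change in bond order that the two forming bonds have made and the charge on C6, all at the transition state. A second pair of barriers stands beside the first: the barrier in electronic energy above the separated molecules at B3LYP-D3(BJ)/def2-SVP in the gas phase on the substituted carbon at nitrogen path, 1.1 kcal/mol, is lower than that on the substituted carbon at carbon path, 4.3 kcal/mol.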